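`CSC(=S)O[CH2:9][CH2:6][O:7][C:1](C)=[O:2]>>CSC(=S)O[CH:9]=[CH2:6].C[C:1](=[O:7])[OH:2]` Of the three places on the path, at which is the oxygen-bearing carbon next to the xanthate group, the one that gives up its hydrogen, most negative? As drawn, `CSC(=S)O[CH2:9][CH2:6][O:7][C:1](C)=[O:2]` is an ethylene chain with an acetate ester on one carbon and a methyl xanthate group on the other. It goes to the vinyl xanthate `CSC(=S)O[CH:9]=[CH2:6]` and acetic acid `C[C:1](=[O:7])[OH:2]`. H9-O2 forms, while H9-C9 and C6-O7 break, and the reacting atoms form a ring of six at the transition state. For the acid and the vinyl xanthate, at the product end of the path the product molecules lie side by side in one complex.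

Atom by atom, the IAO charge, at B3LYP-D3(BJ)/def2-SVP, in e at the reactant end of the path, then at the transition state, then at the product end: H9 0.16, 0.28, 0.36; C9 -0.05, -0.16, 0.05; C6 -0.05, -0.07, -0.33; O7 -0.34, -0.43, -0.46; C1 0.52, 0.54, 0.54; O2 -0.45, -0.45, -0.47. C9 is the chain carbon bonded to the xanthate oxygen and to the departing hydrogen, and C9 is more negative at the transition state than at either end of the path: by 0.11 e than at the reactant end, by 0.21 e than at the product end. H9 is the hydrogen that passes from that carbon to the carbonyl oxygen of the acetate group, and among the named atoms H9 has become more positive by 0.12 e on the way to the transition state, more than any other.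

Bond by bond, the Wiberg order (IAO basis, at B3LYP-D3(BJ)/def2-SVP) at the reactant end of the path, the transition state, the product end: H9-O2 0.00, 0.42, 0.82; H9-C9 0.93, 0.41, 0.01; C6-O7 0.93, 0.44, 0.01; C9-C6 1.01, 1.34, 1.90; O7-C1 1.08, 1.45, 1.78; C1-O2 1.79, 1.41, 1.10. H9-C9 and H9-O2 make up 51% and 48% of the stretching of the three forming and breaking bonds in the transition state's imaginary mode (1653i cm-1): the largest shares. Added up over the changing bonds that end at one atom, the Wiberg orders at the reactant end of the path, at the transition state and at the product end come to: C9 (H9-C9 and C9-C6): 1.94, 1.75, 1.91, lowest at the transition state; H9 (H9-O2 and H9-C9): 0.93, 0.83, 0.83, at the transition state neither lowest nor highest by as much as 0.10. Of every 100 named atoms, in the steps computed for this set as this one was, that have two or more changing bonds and are more negative at the transition state than at either end of the path, the sum of these bonds' orders is lowest at the transition state, by 0.10 or more against both ends, in 95, neither lowest nor highest by that much in 5, and highest in 0; C9 is one of the 95 with the lowest sum at the transition state. For this cleavage of the acetate group from the chain the calculation gives a 53.6 kcal/mol barrier in electronic energy above the reactant at its lowest located minimum at ωB97M-V/def2-TZVP//B3LYP-D3(BJ)/def2-SVP in the gas phase.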